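Which bonds change in `N#CCC/[C:3]([CH2:1]CC#N)=[O+:8]/[O-:6]>>N#CCC/[C:3](=[CH:1]\CC#N)[O:8][OH:6]`, and what does its barrier come to?

H1-O6 has to be made and H1-C1 has to be broken. The step drawn here, read from left to right, is a 1,4-shift of a hydrogen from the syn alkyl group of a carbonyl oxide to its end oxygen.

The reactant is a carbonyl oxide. C3 carries a double bond to O8, O8 carries a formal positive charge and a single bond to O6, and O6 carries a formal negative charge. C3 also bears two cyanoethyl groups, alike as drawn. C1 is the methylene carbon of one of them, joined directly to C3, and it bears H1, a second hydrogen and a cyanomethyl group. Counted along the chain, C1, C3, O8 and O6 are four atoms in a row, with H1 on C1 at one end and the charged O6 at the other. As H1-C1 breaks, C1-C3 rises to a double bond and C3-O8 drops to a single bond. The product `N#CC/[CH:1]=[C:3](\CCC#N)[O:8][OH:6]` is a vinyl hydroperoxide with no formal charges: O6 now bears the former H1, and C1 bears one hydrogen beside its cyanomethyl group.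

The two barriers are taken from the reactant at its lowest located minimum; one level serves throughout, B3LYP-D3(BJ)/def2-SVP in the gas phase, for geometries and harmonic frequencies too; in this class one molecule passes through the saddle point. Vibrations keep half a quantum each even at absolute zero: the zero-point energy; its change on the way to the saddle point goes into the barrier. This step's barrier goes from 16.0 kcal/mol in electronic energy to 13.4 kcal/mol with zero-point energy: by -2.6 kcal/mol. The class is counted over 52 steps: their median correction is -2.7 kcal/mol, and four in five of them fall between -3.1 kcal/mol and -2.4 kcal/mol; the step told here lies inside that range. To estimate a further step of this class, take 2.7 kcal/mol off its electronic barrier and expect to be within 0.4 kcal/mol, as for at least four in five counted steps. Tried on this step: 16.0 kcal/mol with 2.7 kcal/mol taken off comes to 13.3 kcal/mol; the calculation gives 13.4 kcal/mol: 0.1 kcal/mol off, inside the margin.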